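Which groups sit on and next to the reacting atoms of `[H]/N=[C:9](/C)[N:4](C)[C:5](N)=[CH2:6]>>[H]/N=[C:9](/C)[CH2:6]/[C:5](N)=[N:4]/C`? By its class are meant the steps of two public data sets, computed anew, that share its pattern of bonds formed, broken and changed in order between the same elements.

C9 is the carbon of an imine: it bears a methyl group, a double bond to a nitrogen that carries one hydrogen, and a single bond to N4. N4 has three single bonds, to C9, to C5 and to a methyl group. C5 bears an amino group and stands in a double bond to C6. C6 is a terminal methylene carbon with two hydrogens. The molecule is open-chain and neutral.

Which atoms take new partners? C9 and C6 share no bond in the reactant, and the path between them runs through N4 and C5. In the product C9 is bonded to C6 and N4 has lost C9. So the imine carbon, with its methyl group and its imine nitrogen, passes from N4 to C6.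

Which bonds change on the way? C9-C6 forms. N4-C9 breaks. N4-C5 rises to a double bond. C5-C6 drops to a single bond. Every hydrogen stays on its own atom.

What do the reacting atoms make at the saddle point? There C9, N4, C5 and C6 form a ring of four atoms.

What is new in the product? C6 is now a methylene link between C9 and C5. N4 bears its methyl group and a double bond to C5, and C5 bears the amino group beside that double bond.

Electronic energies in the gas phase, barriers from the minimum at the reactant end of the path; both levels on geometries from B3LYP-D3(BJ)/def2-SVP. At M06-2X/def2-TZVP this step's barrier is 48.4 kcal/mol, at ωB97M-V/def2-TZVP 47.0 kcal/mol: a move by -1.4 kcal/mol. Eight of ten of the 196 steps of its class computed alike show a move between -2.2 kcal/mol and 0.0 kcal/mol, with a median of -1.6 kcal/mol: this step lies inside that span. What to allow for on a next step of this class computed alike: 1.6 kcal/mol around the barrier at M06-2X/def2-TZVP with the class's median added, as in eight of ten or more of these steps. For this step too the sum came within the allowance: 46.8 kcal/mol, 0.2 kcal/mol from its barrier at ωB97M-V/def2-TZVP; with nothing added the two barriers lie 1.4 kcal/mol apart; this step is one of the 196 steps counted.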